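`CS[C:4]([O:1][CH2:7][C:3](C(F)(F)F)=[CH2:8])=[S:9]>>CS[C:4](=[O:1])[S:9][CH2:8][C:3](C(F)(F)F)=[CH2:7]`

`COC[C:3](=[CH2:8])[CH2:7][O:1][C:4](SC)=[S:9]>>COC[C:3]([CH2:8][S:9][C:4](SC)=[O:1])=[CH2:7]`

The two reactions drawn here belong to one class: read from left to right, each is a [3,3] rearrangement of an O-allylic thiono compound to the S-allylic thiolo compound, drawn as one step.

One group separates these two structures: C3 carries a trifluoromethyl group in the trifluoromethyl member and a methoxymethyl group in the methoxymethyl member. The rest of the two drawings is identical. Each starting molecule has a central carbon, C4, that holds a methylthio group, a double bond to S9 and a single bond to O1. O1 leads on to the methylene carbon C7, C7 is bonded to C3, and C3 is double-bonded to the terminal methylene carbon C8. In both reactions one bond forms, S9-C8, and one bond breaks, O1-C7. The atoms in between rearrange their bonding: C4-O1 rises to a double bond, S9-C4 drops to a single bond, C7-C3 rises to a double bond and C3-C8 drops to a single bond. The changed group sits on C3, directly next to C7 and C8, the two carbons where a bond is lost and a bond is made. C3 itself keeps its three neighbours. Each product is an isomer of its starting molecule: C4 holds a carbonyl oxygen, O1, along with the methylthio group and S9, and S9 is bonded through C8 to C3, which keeps its group and carries a terminal double bond to C7.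

A gap is called only where it is larger than 1.0 kcal/mol; the geometries come from B3LYP-D3(BJ)/def2-SVP for both kinds of energy, the harmonic frequencies from the same level; the level and the medium stay the same throughout: B3LYP-D3(BJ)/def2-SVP, in the gas phase; the zero of both barriers is the reactant at its lowest located minimum; a free energy here means 298.15 K and an ideal gas at 1 atm for every molecule.

The barriers in electronic energy are 25.6 kcal/mol for the trifluoromethyl member and 26.2 kcal/mol for the methoxymethyl member; the gap, 0.6 kcal/mol, is too close to call.

In free energy one finds a barrier of 24.9 kcal/mol for the trifluoromethyl member and of 23.7 kcal/mol for the methoxymethyl member: the two lie 1.2 kcal/mol apart, and the methoxymethyl member has the lower barrier.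

The change from electronic energy to free energy moves the trifluoromethyl member's barrier by -0.7 kcal/mol and the methoxymethyl member's by -2.5 kcal/mol: the gap (the methoxymethyl member's barrier less the trifluoromethyl member's) goes from +0.6 kcal/mol to -1.2 kcal/mol and so moves by 1.8 kcal/mol.

Over 143 counted pairs, made of 121 reactions of this class, barriers move by 0.8 kcal/mol in the median, gaps by 0.5 kcal/mol, each taken without its sign; in eight of ten pairs the gap moves by 1.1 kcal/mol at most; 79 of the pairs have a gap that is called in electronic energy: in free energy the order is kept in 61 of these, turned round in none and too close to call in 18; this pair is one of those counted.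

If a further pair of this class is in question, the gap in electronic energy carries over to free energy as it is, within 1.1 kcal/mol in eight cases of ten; against a gap's 0.5 kcal/mol, a barrier's own median move is 0.8 kcal/mol: more, but not twice as much; the 1.1 kcal/mol comes from the spread of the gaps' moves and holds nothing of the error of the harmonic treatment.

This pair's gap moves by 1.8 kcal/mol, beyond the 1.1 kcal/mol that eight of ten keep; too close to call in electronic energy, the pair's order is called in free energy: the methoxymethyl member has the lower barrier.

How often such an estimate holds was counted on some computed cases of the class; for further cases it may hold less often.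

Each member's transition state is a chair; the boat paths are not compared here.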